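`CC(=O)[N-:6]/[N+:1](C)=[N:7]/C.C=CC[CH:5]=[CH2:8]`

The reaction as drawn calls for two new bonds, N7-C5 and N6-C8, while N7-N1 and C5-C8 each drop to a single bond: `CC(=O)[N-:6]/[N+:1](C)=[N:7]/C.C=CC[CH:5]=[CH2:8]>>C=CC[C@@H:5]1[N:7](C)[N:1](C)[N:6](C(C)=O)[CH2:8]1`. As drawn, from left to right, this step is a 1,3-dipolar cycloaddition of an azimine to an alkene. The azimine `C/[N:7]=[N+:1](\C)[N-:6]C(C)=O` is an open chain of three nitrogens. Its middle atom, N1, carries a methyl group and the formal positive charge, and a double bond joins it to N7, which carries a second methyl group. On its other side N1 is singly bonded to N6, which carries the formal negative charge and an acetyl group. The alkene `C=CC[CH:5]=[CH2:8]` is a chain of five carbons with a double bond at each end and one methylene group between the two. Only the double bond between C5 and C8 takes part. C8 is a terminal carbon with two hydrogens, and C5 bears one hydrogen and the methylene group that leads on to the second double bond, which stays as drawn. No bond is marked as breaking outright in this step. The transition state has the endo shape. The product `C=CC[C@H:5]1[CH2:8][N:6](C(C)=O)[N:1](C)[N:7]1C` holds a new five-membered ring of three nitrogens and two carbons, in which all three nitrogens are formally neutral. N7 and N1 each bear a methyl group, N6 bears the acetyl group, C8 is now a ring methylene, and C5 is a stereocentre that bears the allyl side chain.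

Counted from the separated molecules: electronic energies, gas phase, geometries from B3LYP-D3(BJ)/def2-SVP throughout. Between B3LYP/def2-SVP and B3LYP-D3(BJ)/def2-SVP this step's barrier moves by -9.5 kcal/mol: from 16.8 kcal/mol to 7.3 kcal/mol. In its class, 162 steps computed alike, the same change comes to -10.3 kcal/mol in the median and to between -11.6 kcal/mol and -8.5 kcal/mol in eight of ten: this step lies inside that span. Add the class's median to a barrier at B3LYP/def2-SVP: in eight of ten or more of these steps the sum lay within 1.8 kcal/mol of the barrier at B3LYP-D3(BJ)/def2-SVP; on a next step of the class allow for as much. For this step the sum is 6.5 kcal/mol and the barrier at B3LYP-D3(BJ)/def2-SVP 7.3 kcal/mol: 0.8 kcal/mol apart, within the allowance; without the median added the miss is 9.5 kcal/mol; this step is itself among the 162 steps counted. On the same geometries the more reliable ωB97M-V/def2-TZVP gives this step a barrier of 15.1 kcal/mol.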